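What can be read off the drawn structures before any number is asked for? One reactant is `[CH2:9]=[N+:6]=[N-:4]`, a chain of three atoms with a methylene end C9, a central N6 carrying the formal positive charge and a terminal N4 carrying the negative one. The other is `C[C:7]([N+](=O)[O-])=[CH2:1]`, an alkene whose carbon C7 bears both a methyl group and a nitro group, while C1 is a plain methylene end.

Which ways can the two ends meet? On the path named substituted carbon at nitrogen, C9-C1 forms and N4-C7 forms, giving `C[C@:7]1([N+](=O)[O-])[CH2:1][CH2:9][N:6]=[N:4]1`. On the path named substituted carbon at carbon, C9-C7 forms and N4-C1 forms, giving `CC1([N+](=O)[O-])CN=NC1`. In each case the reacting atoms form a ring of five atoms at the transition state.

What would one expect from the structures alone? The forecaster reasoned that the filled orbital of the three-atom partner would interact with the empty orbital of the alkene. It reasoned that the weight of the filled orbital should lie on C9, and that the nitro group should place the weight of the empty orbital on C1. The forecaster argued that joining C9 to C1 would give the best stabilisation, with N4 expected to close onto C7. The forecaster thought that the methyl group would oppose this polarisation only slightly. It reasoned that negative charge building up on C7 would be taken up by the nitro group. The forecaster expected that the substituted carbon at nitrogen path would have the lower barrier, by a clear gap.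

Before any energy can be quoted, its convention has to be known: what follows is electronic energy at ωB97M-V/def2-TZVP on geometries from B3LYP-D3(BJ)/def2-SVP in the gas phase wherever nothing else is named, with each barrier counted from the separated molecules. On which barrier lies below the other, the blind forecast that the substituted carbon at nitrogen path would have the lower barrier holds: the barrier in electronic energy above the separated molecules at ωB97M-V/def2-TZVP//B3LYP-D3(BJ)/def2-SVP in the gas phase on the substituted carbon at nitrogen path, 9.4 kcal/mol, is lower than that on the substituted carbon at carbon path, 13.1 kcal/mol. The blind forecast of 4.0 kcal/mol for the gap by which the substituted carbon at nitrogen path would lie below the other, both barriers taken in electronic energy above the separated molecules at ωB97M-V/def2-TZVP//B3LYP-D3(BJ)/def2-SVP in the gas phase, came out 0.3 kcal/mol too large, which counts as a hit.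

How do the two transition states look? The optimised saddle point has lengths of 2.15 Å for C9-C1 and 2.48 Å for N4-C7 at the transition state of the substituted carbon at nitrogen path. A distance alone does not tell how much of a bond is there, and a scale is needed: the bond orders are of Wiberg's kind, in the IAO basis, at B3LYP-D3(BJ)/def2-SVP. On that scale C9-C1 has covered 39% of the way to its product bond order at the transition state of the substituted carbon at nitrogen path, and N4-C7 has covered 20% of the way to its product bond order. As to the sequence of the two bonds, at the transition state of the substituted carbon at nitrogen path, C9-C1 is further along than N4-C7.

Now the rival. Its saddle point shows lengths of 2.25 Å for C9-C7 and 2.17 Å for N4-C1 at the transition state of the substituted carbon at carbon path. Here C9-C7 has covered 34% of the way to its product bond order, and N4-C1 has covered 35% of the way to its product bond order. In the calculation N4-C1 and C9-C7 are about equally far along at the transition state of the substituted carbon at carbon path. Where along the way do the saddle points stand? The transition state is early in both paths.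

Do the products set the paths apart? According to the computed energies, the reaction energy in electronic energy between the separate, relaxed molecules of the two sides at ωB97M-V/def2-TZVP//B3LYP-D3(BJ)/def2-SVP in the gas phase on the substituted carbon at nitrogen path, -39.2 kcal/mol, and that on the substituted carbon at carbon path, -38.3 kcal/mol, are about the same.

Does the order of the barriers hang on the level chosen for the energies? At the level of the geometries themselves, the barrier in electronic energy above the separated molecules at B3LYP-D3(BJ)/def2-SVP in the gas phase on the substituted carbon at nitrogen path, 5.6 kcal/mol, is lower than that on the substituted carbon at carbon path, 9.6 kcal/mol.

What remains is the verdict from the common zero. The calculation finds that the barrier in electronic energy above the separated molecules at ωB97M-V/def2-TZVP//B3LYP-D3(BJ)/def2-SVP in the gas phase of the substituted carbon at carbon path lies 3.7 kcal/mol above that of the substituted carbon at nitrogen path. On these barriers the substituted carbon at nitrogen path is favoured over the substituted carbon at carbon path, of the paths computed.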